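How high is the barrier when this ketene and this ketone join into a ring, and how far does that number differ with what surrounds them?

Start with the drawing and read off the groups: `C1CC([C:10]([CH:7]=[C:5]=[O:8])=[O:3])C1.C[C:1](C(F)(F)F)=[O:6]>>C[C@:1]1(C(F)(F)F)[O:3][C:10](C2CCC2)=[CH:7][C:5](=[O:8])[O:6]1`. The ketene, `C1CC([C:10]([CH:7]=[C:5]=[O:8])=[O:3])C1`, has a carbonyl carbon C10 that bears O3 and a cyclobutyl ring. Next to C10 stands C7, a carbon with one hydrogen, and next to C7 stands C5, the ketene carbon, which bears O8. So one unbroken chain runs O3, C10, C7, C5, with an oxygen at one end and the ketene carbon at the other. The ketone, `C[C:1](C(F)(F)F)=[O:6]`, has C1 as its carbonyl carbon. C1 bears O6, a methyl group and a trifluoromethyl group.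

Now lay the chain against the carbonyl of the ketone. Each end of the chain can meet one atom of that carbonyl: O3 meets C1, and C5 meets O6. The product, `C[C@@:1]1(C(F)(F)F)[O:6][C:5](=[O:8])[CH:7]=[C:10](C2CCC2)[O:3]1`, is drawn with a six-membered ring of four carbons and two oxygens. Two bonds form, O3-C1 and C5-O6. Along the ring, O3-C10 drops to a single bond, C10-C7 rises to a double bond, C7-C5 drops to a single bond and C1-O6 drops to a single bond. O8 stays on C5 as a carbonyl oxygen, and the cyclobutyl ring stays on C10. C1 now bears four different groups: the methyl group, the trifluoromethyl group, O3 and O6.

How high is the climb to all of this?

Energies are electronic, at B3LYP-D3(BJ)/def2-SVP; the barrier is counted from the complex of the two partners; each number in a solvent rests on single points at the gas-phase geometries and is set against the gas phase; 0.5 kcal/mol or less counts as about the same. The calculation gives this step a barrier of 5.1 kcal/mol in the gas phase. The two new ring bonds both end on atoms of the ketone's carbonyl, O3-C1 at one of them and C5-O6 at the other. The conductor-like model raises the barrier by 1.7 kcal/mol in acetonitrile and raises it by 1.0 kcal/mol in toluene. SMD raises the barrier by 1.0 kcal/mol in acetonitrile and raises it by 0.1 kcal/mol in toluene: the second counts as about the same as in the gas phase. For toluene SMD leaves the barrier 0.9 kcal/mol below the conductor-like model's, the larger of the two gaps between the models. Charges are IAO charges. The labelled atoms are C1 and O6 of the ketone and O3, C10, C7, C5 and O8 of the ketene; O3-C1 and C5-O6 form at them, O3-C10, C7-C5 and C1-O6 drop to single bonds, C10-C7 rises to a double bond, and O8-C5 is drawn double on both sides. Signs aside, the labelled atoms bear about as much charge at the transition state as at the reactant end of the path. Of every 100 steps computed alike whose labelled atoms bear about as much charge, signs aside, at the transition state, acetonitrile in the conductor-like model lowers the barrier in 47, leaves it about the same in 35 and raises it in 18: this step is one of the 18 with the higher barrier; in SMD acetonitrile raises this step's barrier.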